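The reactant `CO[C:9]1=[CH:5][CH2:8]1` is a three-membered ring with one double bond and a methoxy group. The methoxy group sits on C9, one end of that double bond. C5, the other end, carries one hydrogen, and C8, the saturated ring carbon, carries two, among them H8. The step is drawn as `CO[C:9]1=[CH:5][CH2:8]1>>CO[CH:9]1[CH:5]=[CH:8]1`. H8 moves from C8 to C9: C9-H8 forms and C8-H8 breaks. C8-C5 rises to a double bond, and C9-C5 drops to a single bond.

What could be guessed from these structures alone? The forecaster reasoned that H8 would have to bridge two carbons at once. It thought the ring too small for good orbital alignment in that bridged geometry, and it expected a very high barrier.

The forecaster argued that the oxygen lone pair would stabilise the reactant by delocalising into the ring double bond. It expected that conjugation to be lost once the methoxy group sat on a saturated carbon. The product should then be the less stable isomer and the step endothermic. The forecaster concluded that the transition state should resemble the product and be late.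

The forecaster expected C8-H8 to stretch substantially before any real bonding to C9 developed. The forecaster assumed one transition state and no intermediate, and it expected the whole motion to run as one continuous stage.

Now the path itself. The level is B3LYP-D3(BJ)/def2-SVP in the gas phase and the energies are given in electronic energy, unless something else is named; a barrier is counted from the minimum at the reactant end of the path. The bond orders are of Wiberg's kind, in the IAO basis and the charges are IAO charges. For H8 and its two carbons, C8 and C9, at 8% of the stretch of the path in which the bonds change the electronic energy at B3LYP-D3(BJ)/def2-SVP in the gas phase is 48.4 kcal/mol above the minimum at the reactant end of the path, with C9-H8 at 1.96 Å (bond order 0.00), C8-H8 at 1.45 Å (0.79).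

Where does the transition state lie? The transition state comes at 51% of the stretch of the path in which the bonds change. The blind forecast that the transition state would be late does not hold: the two forming and breaking bonds have made 51% of their change in bond order at the transition state, on average: by that measure (under 40% early, over 60% late) it is central; where it lies on the way, in per cent of the stretch, is another measure.

Do C8-H8 and C9-H8 change together or one after the other? C8-H8 is half changed at 32% of the stretch of the path in which the bonds change, and C9-H8 is half changed at 69% of that stretch. At the transition state, C8-H8 is further along than C9-H8. On the sequence of the two bonds to H8, the blind forecast that C8-H8 would change before C9-H8 along the path holds: along the path C8-H8 changes before C9-H8.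

And the number of stages? The forecast that the path would run in one stage holds: the path runs in one stage.

How high is the pass? The calculation gives an 86.7 kcal/mol barrier in electronic energy above the minimum at the reactant end of the path at ωB97M-V/def2-TZVP//B3LYP-D3(BJ)/def2-SVP in the gas phase. Beside it stands an 82.4 kcal/mol barrier in electronic energy above the minimum at the reactant end of the path at B3LYP-D3(BJ)/def2-SVP in the gas phase. The blind forecast of 58.0 kcal/mol for the barrier in electronic energy above the minimum at the reactant end of the path at B3LYP-D3(BJ)/def2-SVP in the gas phase lies 24.4 kcal/mol under the calculated value.

Then look at C9-H8 and C8-H8 once more: at 95% of the stretch of the path in which the bonds change the electronic energy at B3LYP-D3(BJ)/def2-SVP in the gas phase is 49.4 kcal/mol above the minimum at the reactant end of the path, with C9-H8 at 1.35 Å (bond order 0.78), C8-H8 at 1.95 Å (0.00).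

At 95% of that stretch the path is not yet at its end: the energy there lies 49.6 kcal/mol above the minimum at the product end of the path. The balance of the step is a reaction energy of -0.2 kcal/mol in electronic energy between the minima at the two ends of the path at B3LYP-D3(BJ)/def2-SVP in the gas phase.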